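A: Start at the reactant end, with every bond still as drawn. The molecule is `C[C@@H:7]([N+](=O)[O-])/[CH:6]=[CH:3]\[CH:9]=[CH2:2]`. C7 carries a methyl group, a nitro group and the hydrogen H7. From C7 the chain runs through C6, C3 and C9 to the terminal methylene C2.

B: And the product?

A: It is `C/[C:7]([N+](=O)[O-])=[CH:6]/[CH:3]=[CH:9]\[CH3:2]`. The former H7 now sits on C2, which has become a methyl end. In the drawings H7-C7 breaks and H7-C2 forms. C7-C6 rises to a double bond, C6-C3 drops to a single bond, C3-C9 rises to a double bond, C9-C2 drops to a single bond.

B: So one hydrogen moves from one end of a five-carbon chain to the other, and both double bonds shift by one position. What do you want to know?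

A: Three things. Where do the two bonds to H7 stand at the two ends of the stretch in which they change? Do they change one after the other or as a pair? How high is the climb?

B: Fix the terms, then.

A: For the bonds, by bond order is meant the Wiberg bond order in the IAO basis. For the energies, energies are given in electronic energy at B3LYP-D3(BJ)/def2-SVP in the gas phase, unless something else is named, and a barrier is counted from the minimum at the reactant end of the path.

B: Then look at H7 near the start of the stretch. How close is it to C2, and what holds it to C7?

A: In the calculation, at 1% of the stretch of the path in which the bonds change the electronic energy at B3LYP-D3(BJ)/def2-SVP in the gas phase is 11.2 kcal/mol above the minimum at the reactant end of the path, with H7-C2 at 2.03 Å (bond order 0.04), H7-C7 at 1.10 Å (0.86).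

B: Next I would look at the far end and ask the same of both carbon atoms.

A: There, at 94% of that stretch the energy is 17.5 kcal/mol, with H7-C2 at 1.11 Å (bond order 0.89), H7-C7 at 2.04 Å (0.05).

B: Between those two points lies the handover itself. Is there an order in it?

A: The computed bond orders settle that: along the path H7-C7 and H7-C2 change together.

B: Does the path show a pause anywhere, a second act?

A: The path runs in one stage.

B: And where on the stretch is the top?

A: On that question, the transition state comes at 54% of the stretch of the path in which the bonds change.

B: Now the height. What does the hydrogen shift cost?

A: The optimised saddle point gives a 32.3 kcal/mol barrier in electronic energy above the minimum at the reactant end of the path at B3LYP-D3(BJ)/def2-SVP in the gas phase.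

B: That is the level of the geometries. Is there a second opinion on the same structures?

A: Yes, a single-point energy on them yields a 37.9 kcal/mol barrier in electronic energy above the minimum at the reactant end of the path at ωB97M-V/def2-TZVP//B3LYP-D3(BJ)/def2-SVP in the gas phase.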